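The ring of atoms in which the bonds change has five members at the saddle point of the step `COC(=O)[N:7]=[N+:1]=[N-:8].CC(=O)N[CH:2]=[CH2:6]>>COC(=O)[N:7]1[N:1]=[N:8][C@H:2](NC(C)=O)[CH2:6]1`: N7, N1, N8, C2 and C6. As drawn, from left to right, this step is a 1,3-dipolar cycloaddition of an azide to an alkene. In `COC(=O)[N:7]=[N+:1]=[N-:8]` the nitrogens N7, N1 and N8 form a chain; N7 carries the ester group, while N1 and N8 bear the formal positive and negative charges. In `[CH2:6]=[CH:2]NC(C)=O` C2 carries the amide nitrogen, and C6 is the methylene end of the double bond. Two bonds form, N7-C6 and N8-C2. In the same step, N7-N1 drops to a single bond and C6-C2 drops to a single bond. The drawn product `COC(=O)[N:7]1[CH2:6][C@@H:2](NC(C)=O)[N:8]=[N:1]1` is a five-membered ring with a double bond between N1 and N8; the ester group stands on N7 and the amide nitrogen on C2.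

The saddle point and the minima on both sides were optimised at B3LYP-D3(BJ)/def2-SVP, and each further level is a single point on those geometries. How high is the barrier at each level, what is the reaction energy, and how far do the numbers differ from one level to another? For the energies, here the level is B3LYP-D3(BJ)/def2-SVP in the gas phase, energies are told in electronic energy and a barrier is measured from the separated molecules, save where something else is named. The calculation finds a barrier that comes to 17.6 kcal/mol above the separated molecules, in electronic energy at B3LYP-D3(BJ)/def2-SVP in the gas phase. The overall step carries a -25.5 kcal/mol reaction energy between the separate, relaxed molecules of the two sides, in electronic energy at B3LYP-D3(BJ)/def2-SVP in the gas phase.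

Another functional on the same basis set yields a barrier that comes to 18.1 kcal/mol above the separated molecules, in electronic energy at PBE0-D3(BJ)/def2-SVP//B3LYP-D3(BJ)/def2-SVP in the gas phase. For the whole step there is a -33.1 kcal/mol reaction energy between the separate, relaxed molecules of the two sides, in electronic energy at PBE0-D3(BJ)/def2-SVP//B3LYP-D3(BJ)/def2-SVP in the gas phase. Set against B3LYP-D3(BJ)/def2-SVP, PBE0-D3(BJ)/def2-SVP//B3LYP-D3(BJ)/def2-SVP moves the barrier, counted from the separated molecules, by 0.5 kcal/mol: the two values count as about the same; both barriers are in electronic energy in the gas phase.

The next single point uses a new functional and a new basis set, and it yields a barrier that comes to 22.5 kcal/mol above the separated molecules, in electronic energy at M06-2X/6-31G(d)//B3LYP-D3(BJ)/def2-SVP in the gas phase. Its counterpart for the whole step is a -32.6 kcal/mol reaction energy between the separate, relaxed molecules of the two sides, in electronic energy at M06-2X/6-31G(d)//B3LYP-D3(BJ)/def2-SVP in the gas phase. Set against B3LYP-D3(BJ)/def2-SVP, M06-2X/6-31G(d)//B3LYP-D3(BJ)/def2-SVP raises the barrier, counted from the separated molecules, by 4.9 kcal/mol; both barriers are in electronic energy in the gas phase.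

The final single point again has its own functional and basis set, and the saddle point now stands at a barrier that comes to 26.5 kcal/mol above the separated molecules, in electronic energy at ωB97X-D/def2-TZVP//B3LYP-D3(BJ)/def2-SVP in the gas phase. The two ends of the step are separated by a -25.8 kcal/mol reaction energy between the separate, relaxed molecules of the two sides, in electronic energy at ωB97X-D/def2-TZVP//B3LYP-D3(BJ)/def2-SVP in the gas phase. Set against B3LYP-D3(BJ)/def2-SVP, ωB97X-D/def2-TZVP//B3LYP-D3(BJ)/def2-SVP raises the barrier, counted from the separated molecules, by 8.9 kcal/mol; both barriers are in electronic energy in the gas phase.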